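In `CC(=O)O[CH:2]=[C:7](C)C`, C2 bears the acetoxy group through the ester oxygen and one hydrogen, while C7 bears two methyl groups. In `N#CC[N:9]=[N+:4]=[N-:6]`, N9 carries the cyanomethyl group and the terminal N6 carries no substituent. The new bonds N9-C7 and N6-C2 form, and a five-membered ring closes in the product. The C7-C2 bond drops to a single bond, as does N9-N4.

As drawn, from left to right, this step is a 1,3-dipolar cycloaddition of an azide to an alkene.

From these structures the forecaster reasoned that the ester oxygen would feed electron density into the double bond. It concluded that the alkene should donate into the azide. The forecaster expected C7 to be the nucleophilic end and N6 to be the electrophilic end, so the pairing drawn here should be a mismatch. The forecaster thought that the cyanomethyl group should help a little, but it judged that the mismatch and the quaternary centre at C7 would outweigh that help. The forecaster expected these two effects to push the barrier up. Two new single bonds should replace two pi bonds, and the forecaster expected a clearly downhill reaction. The new quaternary carbon next to a substituted nitrogen should give back a small part of that gain.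

For the numbers that come next, unless something else is named, an energy here is an electronic energy at ωB97M-V/def2-TZVP on geometries from B3LYP-D3(BJ)/def2-SVP in the gas phase, and a barrier is counted from the separated molecules. The calculation assigns the saddle point a barrier of 20.1 kcal/mol in electronic energy above the separated molecules at ωB97M-V/def2-TZVP//B3LYP-D3(BJ)/def2-SVP in the gas phase. The blind forecast of 27.0 kcal/mol for the barrier in electronic energy above the separated molecules at ωB97M-V/def2-TZVP//B3LYP-D3(BJ)/def2-SVP in the gas phase came out 6.9 kcal/mol too high. The overall change comes out as a -33.5 kcal/mol reaction energy in electronic energy between the separate, relaxed molecules of the two sides at ωB97M-V/def2-TZVP//B3LYP-D3(BJ)/def2-SVP in the gas phase. The blind forecast of -28.0 kcal/mol for the reaction energy in electronic energy between the separate, relaxed molecules of the two sides at ωB97M-V/def2-TZVP//B3LYP-D3(BJ)/def2-SVP in the gas phase came out 5.5 kcal/mol too high.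

The kind of energy is the next question. Zero-point energy brings a barrier of 21.0 kcal/mol in electronic energy with zero-point energy above the separated molecules at ωB97M-V/def2-TZVP//B3LYP-D3(BJ)/def2-SVP in the gas phase. Thermal terms bring a barrier of 20.4 kcal/mol in enthalpy above the separated molecules at ωB97M-V/def2-TZVP//B3LYP-D3(BJ)/def2-SVP in the gas phase. The free energy of activation is the free-energy difference between the saddle point and the starting state, the quantity that enters the rate constant of a step. The harmonic treatment gives a barrier of 34.4 kcal/mol in free energy (harmonic, 1 atm) above the separated molecules at ωB97M-V/def2-TZVP//B3LYP-D3(BJ)/def2-SVP in the gas phase. Treating the low modes differently gives a barrier of 35.0 kcal/mol in free energy (low modes after Grimme, 1 atm) above the separated molecules at ωB97M-V/def2-TZVP//B3LYP-D3(BJ)/def2-SVP in the gas phase. Changing the standard state gives a barrier of 32.5 kcal/mol in free energy (harmonic, 1 M) above the separated molecules at ωB97M-V/def2-TZVP//B3LYP-D3(BJ)/def2-SVP in the gas phase. With both changes in place, the calculation arrives at a barrier of 33.1 kcal/mol in free energy (low modes after Grimme, 1 M) above the separated molecules at ωB97M-V/def2-TZVP//B3LYP-D3(BJ)/def2-SVP in the gas phase.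

The starting point of the count is the last question. The same saddle point carries a barrier of 26.2 kcal/mol in electronic energy above the complex of the two partners at ωB97M-V/def2-TZVP//B3LYP-D3(BJ)/def2-SVP in the gas phase. The free-energy counterpart is a barrier of 28.0 kcal/mol in free energy (low modes after Grimme, 1 M) above the complex of the two partners at ωB97M-V/def2-TZVP//B3LYP-D3(BJ)/def2-SVP in the gas phase. Counted from the complex of the two partners the barrier in electronic energy at B3LYP-D3(BJ)/def2-SVP in the gas phase is 8.0 kcal/mol higher than counted from the separated molecules. The depth of the complex is no sharp number here: in a double-zeta basis close partners borrow each other's basis functions, and that lowers both the complex and the transition state by a few kcal/mol against the separated molecules.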